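`C/[CH:9]=[C:2](/C(=[OH+])[CH:3]=[CH2:8])C(F)(F)F`

C8-C9 is the one bond to make in `C/[CH:9]=[C:2](/C(=[OH+])[CH:3]=[CH2:8])C(F)(F)F>>C[C@@H:9]1[CH2:8][CH+:3]C(O)=[C:2]1C(F)(F)F`. Nothing is lost outright: C8-C3 drops to a single bond, and C2-C9 drops to a single bond as well, while the bond from C2 to the oxygen-bearing carbon rises to a double bond and the oxygen ends singly bonded to that carbon. As drawn, from left to right, this step is a Nazarov cyclisation.

What sits on the reacting atoms? C8 is a methylene end, C9 carries a methyl group, and C2 carries the trifluoromethyl group. The carbon between C2 and C3 holds the protonated oxygen on the left and a hydroxyl group on the right. The positive charge is drawn on that oxygen in the reactant and on C3 in the product. The product is a five-membered ring with a drawn stereocentre at its methyl-bearing carbon.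

Open questions for the saddle point: how long is the forming bond, how far has it come, and what remains of the two drawn double bonds? A note on terms: by bond order is meant the Wiberg bond order in the IAO basis, by charge the IAO charge, at B3LYP-D3(BJ)/def2-SVP.

The optimised transition state has C8-C9 at 2.03 Å at the transition state, set against C8-C9 at 1.54 Å at the product end of the path. Its bond order reads as a C8-C9 bond order of 0.47 at the transition state. C8-C9 has made 46% of its change in bond order. What about the two drawn double bonds at this point? The structure has a C8-C3 bond order of 1.42 and a C2-C9 bond order of 1.32. Where does this put the saddle point on the path? The saddle point is central, and along the path the bonds change in one stage.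

Next, what happens to the charge at the two ends of the new bond? One end has -0.14 e on C8 at the reactant end of the path, then -0.19 e on C8 at the transition state. The other end has 0.03 e on C9 at the reactant end of the path, then -0.01 e on C9 at the transition state.

Now the energy, with the convention noted once: unless something else is named, an energy here is an electronic energy at ωB97M-V/def2-TZVP on geometries from B3LYP-D3(BJ)/def2-SVP in the gas phase, and a barrier is counted from the reactant at its lowest located minimum. How high is the pass? The step has to clear a 19.5 kcal/mol barrier in electronic energy above the reactant at its lowest located minimum at ωB97M-V/def2-TZVP//B3LYP-D3(BJ)/def2-SVP in the gas phase. And where does it end? The closed ring comes out with a reaction energy in electronic energy between the separate, relaxed molecules of the two sides at ωB97M-V/def2-TZVP//B3LYP-D3(BJ)/def2-SVP in the gas phase that comes to -0.4 kcal/mol.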